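Two bonds have to change on our board, one made and one broken, and we read them off `Brc1ccc(/[CH:1]=[CH:7]/[CH2:5][B:4]2OCCO2)cc1>>Brc1ccc([C@H:1]([CH:7]=[CH2:5])[B:4]2OCCO2)cc1`: B4-C1 forms and B4-C5 breaks. Boron starts out on the methylene end C5 and finishes on C1, the carbon that carries the bromophenyl ring. Between them sits C7, and the double bond has to shift across it: C5-C7 rises to a double bond and C7-C1 drops to a single bond. The five-membered ring on boron comes through as drawn, and so does the bromine on the benzene ring. As drawn, from left to right, this step is a 1,3-borotropic shift of an allylboron compound.

We have a saddle point for this step and the minima on both sides of it, all optimised at B3LYP-D3(BJ)/def2-SVP in the gas phase. Every other level we write up is a single point on those geometries. How high does the saddle point stand above the reactant? How far does that number differ from one level to the next? And what energy separates the two sides of the reaction at each level? Barriers are counted from the reactant at its lowest located minimum; unless something else is named they are given in electronic energy, in the gas phase, at B3LYP-D3(BJ)/def2-SVP.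

Let us write down the shifts before the barriers themselves, one functional at a time and one basis set after another, with the geometry's own level as the reference. We begin on the left of the board, where in electronic energy in the gas phase, the change from B3LYP-D3(BJ)/def2-SVP to M06-2X/6-31G(d)//B3LYP-D3(BJ)/def2-SVP lowers the barrier, counted from the reactant at its lowest located minimum, by 3.9 kcal/mol. Keeping that functional and taking the second basis set, in electronic energy in the gas phase, the change from B3LYP-D3(BJ)/def2-SVP to M06-2X/def2-TZVP//B3LYP-D3(BJ)/def2-SVP lowers the barrier, counted from the reactant at its lowest located minimum, by 3.0 kcal/mol. A new functional comes next, and in electronic energy in the gas phase, the change from B3LYP-D3(BJ)/def2-SVP to ωB97X-D/def2-SVP//B3LYP-D3(BJ)/def2-SVP lowers the barrier, counted from the reactant at its lowest located minimum, by 2.3 kcal/mol. With its second basis set, in electronic energy in the gas phase, the change from B3LYP-D3(BJ)/def2-SVP to ωB97X-D/def2-TZVP//B3LYP-D3(BJ)/def2-SVP moves the barrier, counted from the reactant at its lowest located minimum, by 0.5 kcal/mol, which counts as about the same. One more functional remains, and in electronic energy in the gas phase, the change from B3LYP-D3(BJ)/def2-SVP to ωB97M-V/def2-TZVP//B3LYP-D3(BJ)/def2-SVP lowers the barrier, counted from the reactant at its lowest located minimum, by 1.5 kcal/mol.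

With the shifts on the board, we can write the heights themselves in the same order. We start from a barrier of 42.0 kcal/mol in electronic energy above the reactant at its lowest located minimum at B3LYP-D3(BJ)/def2-SVP in the gas phase. The next entry is a barrier of 38.1 kcal/mol in electronic energy above the reactant at its lowest located minimum at M06-2X/6-31G(d)//B3LYP-D3(BJ)/def2-SVP in the gas phase. Beside it we write a barrier of 39.0 kcal/mol in electronic energy above the reactant at its lowest located minimum at M06-2X/def2-TZVP//B3LYP-D3(BJ)/def2-SVP in the gas phase. Under the next functional stands a barrier of 39.7 kcal/mol in electronic energy above the reactant at its lowest located minimum at ωB97X-D/def2-SVP//B3LYP-D3(BJ)/def2-SVP in the gas phase. Its partner on the second basis set shows a barrier of 41.5 kcal/mol in electronic energy above the reactant at its lowest located minimum at ωB97X-D/def2-TZVP//B3LYP-D3(BJ)/def2-SVP in the gas phase. The calculation closes the row with a barrier of 40.5 kcal/mol in electronic energy above the reactant at its lowest located minimum at ωB97M-V/def2-TZVP//B3LYP-D3(BJ)/def2-SVP in the gas phase.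

That leaves the energy between the two sides of the drawn step. Here too we go level by level, in the same order. For the geometry's own level we have a reaction energy in electronic energy between the separate, relaxed molecules of the two sides at B3LYP-D3(BJ)/def2-SVP in the gas phase that comes to 6.1 kcal/mol. The next two entries are a reaction energy in electronic energy between the separate, relaxed molecules of the two sides at M06-2X/6-31G(d)//B3LYP-D3(BJ)/def2-SVP in the gas phase that comes to 5.5 kcal/mol and a reaction energy in electronic energy between the separate, relaxed molecules of the two sides at M06-2X/def2-TZVP//B3LYP-D3(BJ)/def2-SVP in the gas phase that comes to 5.5 kcal/mol. The following functional brings a reaction energy in electronic energy between the separate, relaxed molecules of the two sides at ωB97X-D/def2-SVP//B3LYP-D3(BJ)/def2-SVP in the gas phase that comes to 5.2 kcal/mol and a reaction energy in electronic energy between the separate, relaxed molecules of the two sides at ωB97X-D/def2-TZVP//B3LYP-D3(BJ)/def2-SVP in the gas phase that comes to 5.1 kcal/mol. We close the board with a reaction energy in electronic energy between the separate, relaxed molecules of the two sides at ωB97M-V/def2-TZVP//B3LYP-D3(BJ)/def2-SVP in the gas phase that comes to 4.5 kcal/mol.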